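Which bonds have to change to take this reactant to its products, `CC(C)C[C:5]1=[CH:10][CH2:7][C:9](C)=[CH:4][CH2:1]1>>CC(C)C[c:5]1[cH:1][cH:4][c:9](C)[cH:7][cH:10]1.[H][H]`, and what stands at the atoms involved?

As drawn, from left to right, this step is a loss of dihydrogen from a cyclohexa-1,4-diene to an arene.

H1-H7 forms, H1-C1 breaks and C7-H7 breaks. The new bond joins two hydrogens that start on different carbons of one ring. The reactant `C[C:9]1=[CH:4][CH2:1][C:5](CC(C)C)=[CH:10][CH2:7]1` is a six-membered carbon ring in which the two methylene carbons, C1 and C7, stand opposite each other, with two ring atoms between them on either side. Each of these carbons carries one further hydrogen beside the one that leaves. C1 has C4 and C5 as ring neighbours, and C7 has C9 and C10. C5 bears an isobutyl group, C9 bears a methyl group, and C4 and C10 each bear one hydrogen. The double bonds as drawn are C4-C9 and C10-C5. In the arene `C[c:9]1[cH:4][cH:1][c:5](CC(C)C)[cH:10][cH:7]1` these two are drawn alike with C1-C4, C1-C5, C9-C7 and C7-C10, and those four single bonds gain double-bond character. The other product is dihydrogen, `[H][H]`.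

Each barrier stands above the reactant at its lowest located minimum; the level is B3LYP-D3(BJ)/def2-SVP throughout, and the kind of energy is electronic; the structures are the gas-phase ones throughout, and a solvent model is laid on them in single-point calculations. From the gas phase to a conductor-like polarizable continuum model of toluene this step's barrier goes from 46.4 kcal/mol to 46.2 kcal/mol; the shift with the change of medium is -0.2 kcal/mol. Across the 117 steps counted in this class, the barrier shifts by a median of -0.2 kcal/mol, in eight of ten steps by -0.3 kcal/mol to -0.1 kcal/mol; this step, itself counted, lies within that span. Where a further step of this class comes in, the estimate of the barrier in the conductor-like model of toluene is the value in the gas phase less 0.2 kcal/mol; the margin on that is 0.1 kcal/mol, the span's greatest distance from the median; that margin is on the change of medium alone. Put to this step, the rule gives 46.4 kcal/mol less 0.2 kcal/mol, or 46.2 kcal/mol: to the tenth the barrier computed in the conductor-like model of toluene; with nothing taken off the gap would be 0.2 kcal/mol.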